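I begin with what the forecaster could see: the structures, the bonds that change, and what was asked. It saw no number of the calculation.

I put the step down as drawn: `C[C@H]1[C@@H](CO)[C@@H:9]2[N:1]=[N:6][C@H:2]1[CH:8]=[N:7]2>>C[C@H]1[C@@H](CO)[CH:9]=[N:7][CH:8]=[CH:2]1.[N:6]#[N:1]`.

The step drawn here, read from left to right, is a retro-Diels-Alder loss of dinitrogen from the bridged adduct of an azine and an alkene or allene.

Now I read the left side. C2 carries N6 and C9 carries N1. N1 and N6 share a double bond, so they form a bridge of two nitrogen atoms between C2 and C9. C8 and N7 share a double bond in a second bridge. The third bridge is two saturated carbons. The one next to C2 bears the methyl group, and the one next to C9 bears the hydroxymethyl group.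

Now the right side. C2-N6 breaks. N1-C9 breaks. N1 and N6 leave as dinitrogen. C9-N7 rises to a double bond. N7-C8 drops to a single bond. C2-C8 rises to a double bond. What stays is a six-membered ring with N7 in it.

That much is drawing. Now the forecaster's reasoning.

The forecaster reasoned that six electrons would shift in a closed loop. It expected one transition state with both carbon-nitrogen bonds stretching in it. The forecaster argued that a large driving force would come from the bridge becoming triple-bonded dinitrogen. It reasoned that the new conjugated ring would add to that driving force. The forecaster thought a conjugated ring should give a lower barrier than an isolated alkene would. It expected that barrier to stay above the one for a cage whose product ring gains more than conjugation. The forecaster concluded with a single figure for the barrier.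

The lengths came next. The forecaster reasoned that breaking N1-C9 would let C9 take its double bond to N7. It mistakenly expected the lone pair on nitrogen to stabilize that developing imine character, though the lone pair on N7 lies in the plane of the imine, outside its π system. It expected C2 to pair with C8 and thought of C8 as a plain carbon centre. The forecaster concluded that N1-C9 should be a little longer than C2-N6 at the transition state. It guessed a length for each bond. The forecaster argued that the breaking bonds should need to stretch only partway. The forecaster pictured both bonds as neither intact nor broken. It concluded that the transition state would be central.

That is all the reasoning. Now I turn to the calculation.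

The setting, unless another is named: enthalpy, ωB97M-V/def2-TZVP//B3LYP-D3(BJ)/def2-SVP, the gas phase, with a barrier measured from the reactant at its lowest located minimum.

I go for the height of the climb. The step needs a barrier of 9.8 kcal/mol above the reactant at its lowest located minimum, in enthalpy at ωB97M-V/def2-TZVP//B3LYP-D3(BJ)/def2-SVP in the gas phase. The blind forecast of 30.0 kcal/mol for the barrier in enthalpy above the reactant at its lowest located minimum at ωB97M-V/def2-TZVP//B3LYP-D3(BJ)/def2-SVP in the gas phase came out 20.2 kcal/mol too high.

I take the whole step next. Overall it has a reaction energy that comes to -35.3 kcal/mol between the separate, relaxed molecules of the two sides, in enthalpy at ωB97M-V/def2-TZVP//B3LYP-D3(BJ)/def2-SVP in the gas phase.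

Now the geometry. The transition state has a single imaginary frequency of 501i cm-1. Of the stretching of the two breaking bonds in the imaginary mode, C2-N6 makes up 57%, and of the stretching of the two breaking bonds in the imaginary mode, N1-C9 makes up 43%.

I take C2-N6 on its own. The optimised structures give C2-N6 measuring 1.51 Å at the reactant end of the path and then C2-N6 measuring 1.90 Å at the transition state. The forecast of 2.10 Å for C2-N6 came out 0.20 Å too long.

Now the second breaking bond. Here the path has N1-C9 measuring 1.50 Å at the reactant end of the path and then N1-C9 measuring 1.77 Å at the transition state. The forecast of 2.20 Å for N1-C9 came out 0.43 Å too long. N1-C9 at the transition state, 1.77 Å, is shorter than C2-N6, 1.90 Å. The forecast that N1-C9 would be the longer of the two does not hold.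

Charges are IAO charges and bond orders are Wiberg bond orders in the IAO basis, at B3LYP-D3(BJ)/def2-SVP.

I ask how far each bond has come. The breaking bonds appear as C2-N6 with a bond order of 0.53 at the transition state and N1-C9 with a bond order of 0.60. The nitrogen bridge appears as N6-N1 with a bond order of 2.35. The ring holds C2-C8 with a bond order of 1.29, C9-N7 with a bond order of 1.26 and N7-C8 with a bond order of 1.53.

C2-N6 has made 44% of its change in bond order. N1-C9 has made 36% of its change in bond order. On average the two breaking bonds stand at 40% of their change in bond order. The two breaking bonds have a synchronicity of 0.91 at the transition state. Along the path the bonds change in one stage.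

On the look of the transition state, the blind forecast that the transition state would be central holds: this is a central transition state.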